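`C[S@@:9](=O)[O:8][CH2:7][C:5]#[C:6]c1ccc(Cl)cc1`

Student: Which bonds change when this sulfinate becomes a sulfone, and how high is the climb?

Tutor: Start with the ring of five reacting atoms, S9, O8, C7, C5 and C6, and keep it in view in the reaction as drawn: `C[S@@:9](=O)[O:8][CH2:7][C:5]#[C:6]c1ccc(Cl)cc1>>C[S@@:9](=O)(=[O:8])[C:6](c1ccc(Cl)cc1)=[C:5]=[CH2:7]`. As drawn, from left to right, this step is a [2,3] rearrangement of a propargyl sulfinate to an allenyl sulfone.

Let us read the left side slowly. S9 carries a methyl group and one doubly bonded oxygen, and its single bond to O8 links it to the rest of the molecule. O8 is bonded to the methylene carbon C7. C7 is bonded to C5, and C5 is joined by a triple bond to C6, which bears the chlorophenyl ring.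

Now the right side. S9 is bonded to C6 and carries two doubly bonded oxygens, one of them O8, beside its methyl group. C6 keeps the chlorophenyl ring, and the chain C6, C5, C7 is an allene with a methylene end at C7.

So the drawing asks for one new bond and one lost bond: C6-S9 forms and C7-O8 breaks. Read along the chain from S9 through O8, C7 and C5 to C6: that is five atoms, and the new bond C6-S9 closes them into the ring. Within that ring, O8-S9 rises to a double bond and C5-C7 rises to a double bond, while C6-C5 is drawn triple on the left and double on the right.

Two conventions come next. What follows is electronic energy at B3LYP-D3(BJ)/def2-SVP in the gas phase wherever nothing else is named, with each barrier counted from the minimum at the reactant end of the path. Also, bond orders are Wiberg bond orders in the IAO basis.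

Now follow the path from the reactant end. The bonds to watch are C6-S9 and C7-O8: at 50% of the stretch of the path in which the bonds change the electronic energy at B3LYP-D3(BJ)/def2-SVP in the gas phase is 32.4 kcal/mol above the minimum at the reactant end of the path, with C6-S9 at 1.96 Å (bond order 0.58), C7-O8 at 1.60 Å (0.70).

Where does the transition state lie? The transition state lies at 51% of the stretch of the path in which the bonds change.

How high is that point? The calculation puts the climb at a 32.4 kcal/mol barrier in electronic energy above the minimum at the reactant end of the path at B3LYP-D3(BJ)/def2-SVP in the gas phase. Beside it stands a 26.3 kcal/mol barrier in electronic energy above the minimum at the reactant end of the path at ωB97M-V/def2-TZVP//B3LYP-D3(BJ)/def2-SVP in the gas phase.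

Which of the two bonds has come further at the transition state? At the transition state, C6-S9 is further along than C7-O8.

And along the path, do C6-S9 and C7-O8 change together or one after the other? Along the path C7-O8 lags behind C6-S9. As for each bond, C6-S9 is half changed at 35% of the stretch of the path in which the bonds change, and C7-O8 is half changed at 61% of that stretch. The path runs in one stage.

Now look once more at C6-S9 and C7-O8: at 99% of the stretch of the path in which the bonds change the electronic energy at B3LYP-D3(BJ)/def2-SVP in the gas phase is 11.4 kcal/mol above the minimum at the reactant end of the path, with C6-S9 at 1.89 Å (bond order 0.67), C7-O8 at 2.56 Å (0.03).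

At 99% of that stretch the path is not yet at its end: the energy there lies 11.1 kcal/mol above the minimum at the product end of the path. The calculation gives a 0.3 kcal/mol reaction energy in electronic energy between the minima at the two ends of the path at B3LYP-D3(BJ)/def2-SVP in the gas phase. The def2-SVP basis is too small for the bonds of oxidised sulfur. With the geometries unchanged, a better level, ωB97M-V/def2-TZVP, gives this step a reaction energy of -13.0 kcal/mol. In electronic energy the step is therefore downhill, not uphill.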